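What can be read off the drawing before anything is computed? The nitrone `C=CC[N+:5](=[CH2:8])[O-:3]` has a bare methylene carbon, C8, and an allyl group on N5. It meets the alkene `CC(=O)N[C:9](C)=[CH2:4]`, whose C9 bears a methyl group and an acetamido group, while C4 is a methylene end. The reaction as drawn is `C=CC[N+:5](=[CH2:8])[O-:3].CC(=O)N[C:9](C)=[CH2:4]>>C=CC[N:5]1[CH2:8][CH2:4][C@:9](C)(NC(C)=O)[O:3]1`: C8-C4 forms, O3-C9 forms, and a ring of five atoms closes. The second member, `C=CC[N+:5](=[CH2:8])[O-:3].CC[C:9](C)=[CH2:4]>>C=CC[N:5]1[CH2:8][CH2:4][C@:9](C)(CC)[O:3]1`, differs in one group: ethyl stands on C9 where the first has acetamido. The change sits directly on C9, which gains a new bond to O3, and C4 lies next to it.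

What should such a change do? The forecaster reasoned that the ethyl group would leave an ordinary unactivated alkene. The forecaster argued that the acetamido nitrogen would place its lone pair in conjugation with the alkene, even with part of it drained into the carbonyl. That donation should make C4 more nucleophilic and raise the filled frontier orbital of the alkene. The forecaster expected a contact in the starting complex to claw back part of that advantage. The forecaster concluded that the acetamido member would have the lower barrier, and it guessed a size for the gap.

First the terms of the count: unless something else is named, barriers are counted from the complex of the two partners and given in electronic energy, in the gas phase, at ωB97M-V/def2-TZVP//B3LYP-D3(BJ)/def2-SVP. On the direction of the effect, the blind forecast that the acetamido member would have the lower barrier does not hold: the barrier in electronic energy above the complex of the two partners at ωB97M-V/def2-TZVP//B3LYP-D3(BJ)/def2-SVP in the gas phase for the acetamido member, 20.0 kcal/mol, is higher than that for the ethyl member, 17.4 kcal/mol. In the calculation, the barrier in electronic energy above the complex of the two partners at ωB97M-V/def2-TZVP//B3LYP-D3(BJ)/def2-SVP in the gas phase of the acetamido member lies 2.6 kcal/mol above that of the ethyl member. The blind forecast of 2.0 kcal/mol for the gap by which the acetamido member would lie below the other, both barriers taken in electronic energy above the complex of the two partners at ωB97M-V/def2-TZVP//B3LYP-D3(BJ)/def2-SVP in the gas phase, came out 4.6 kcal/mol too large.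

What has to be known about the saddle points themselves? Two terms need fixing: by bond order is meant the Wiberg bond order in the IAO basis, by charge the IAO charge, at B3LYP-D3(BJ)/def2-SVP. How far along the path does each one come? The transition state is early in both members. The varied group stands on C9. What charge does that atom carry? The charge on C9 at the transition state of the acetamido member, 0.15 e, is more positive than that at the transition state of the ethyl member, 0.09 e. The atom bonding to C9 is O3, and the calculation places -0.49 e on O3 at the transition state of the acetamido member and -0.47 e on O3 at the transition state of the ethyl member.

How far have the two forming bonds come, and what of the charges at the other end, on C8 and C4? The two members are about the same in the mean share of their change in bond order that the two forming bonds have made, the charge on C8 and the charge on C4, all at the transition state. How evenly do the bonds change? The synchronicity at the transition state of the ethyl member, 0.89, is larger than that at the transition state of the acetamido member, 0.78. And where does the step end? The reaction energy in electronic energy between the minima at the two ends of the path at ωB97M-V/def2-TZVP//B3LYP-D3(BJ)/def2-SVP in the gas phase for the ethyl member, -31.4 kcal/mol, is lower than that for the acetamido member, -26.7 kcal/mol.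

Does the level matter? The calculation also has a barrier of 15.7 kcal/mol in electronic energy above the complex of the two partners at B3LYP-D3(BJ)/def2-SVP in the gas phase for the acetamido member. Next to it stands a barrier of 14.2 kcal/mol in electronic energy above the complex of the two partners at B3LYP-D3(BJ)/def2-SVP in the gas phase for the ethyl member.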